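`C[CH:2]1[C:4](=O)[C:5](N)=[C:1]1O`

Look at the ring of four atoms in which everything happens: C2, C4, C5 and C1. In the reactant `C[CH:2]1[C:4](=O)[C:5](N)=[C:1]1O` these carbons are joined one to the next. C2 carries a methyl group, C4 is the carbonyl carbon, C5 bears the amino group and C1 the hydroxyl group. The product is `C/[CH:2]=[C:1](\O)[C:5](N)=[C:4]=O`, an open chain.

What has to happen to get there? Read it off the drawings. C2-C4 breaks. C2-C1 rises to a double bond. C1-C5 drops to a single bond. C4-C5 rises to a double bond, so C4 ends with two double bonds, one to oxygen and one to C5. At the saddle point the reacting atoms form a ring of four atoms, the same carbons you began with.

Now you want to know how high the climb is, and here you must say how you count. For this lecture, what follows is electronic energy at B3LYP-D3(BJ)/def2-SVP in the gas phase wherever nothing else is named, with each barrier counted from the minimum at the reactant end of the path. The saddle point and the minima on both sides of it were optimised there, and the other two levels are single points on those structures. So there are three questions. What does the level of the geometries give? How does the number move at the second level? And at the third?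

Take the geometries' own level to start with. For the opening of the ring the calculation gives a 26.0 kcal/mol barrier in electronic energy above the minimum at the reactant end of the path at B3LYP-D3(BJ)/def2-SVP in the gas phase. Where does the open chain lie against the ring? The calculation gives a reaction energy in electronic energy between the minima at the two ends of the path at B3LYP-D3(BJ)/def2-SVP in the gas phase that comes to 11.0 kcal/mol.

Now change the level and keep the structures. The calculation then gives a 29.0 kcal/mol barrier in electronic energy above the minimum at the reactant end of the path at M06-2X/def2-TZVP//B3LYP-D3(BJ)/def2-SVP in the gas phase. As for the shift, in electronic energy in the gas phase, the change from B3LYP-D3(BJ)/def2-SVP to M06-2X/def2-TZVP//B3LYP-D3(BJ)/def2-SVP raises the barrier, counted from the minimum at the reactant end of the path, by 3.0 kcal/mol. For the two ends of the path you find a reaction energy in electronic energy between the minima at the two ends of the path at M06-2X/def2-TZVP//B3LYP-D3(BJ)/def2-SVP in the gas phase that comes to 10.5 kcal/mol.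

One level remains. What does it make of the same saddle point? Here the calculation gives a 29.4 kcal/mol barrier in electronic energy above the minimum at the reactant end of the path at ωB97M-V/def2-TZVP//B3LYP-D3(BJ)/def2-SVP in the gas phase. For the two ends you find a reaction energy in electronic energy between the minima at the two ends of the path at ωB97M-V/def2-TZVP//B3LYP-D3(BJ)/def2-SVP in the gas phase that comes to 12.1 kcal/mol. Against the starting level, in electronic energy in the gas phase, the change from B3LYP-D3(BJ)/def2-SVP to ωB97M-V/def2-TZVP//B3LYP-D3(BJ)/def2-SVP raises the barrier, counted from the minimum at the reactant end of the path, by 3.4 kcal/mol.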